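Question: for the step `N/[N:3]=[N+:8](\[O-:9])[CH:4]=O>>N/[N:3]=[N:8]\[O:9][CH:4]=O`, how high is the barrier, how long are the two changing bonds to carbon at the transition state, and where along the path does that transition state lie?

The forecaster reasoned that this is a migration of the formyl carbon from nitrogen to the neighbouring oxygen. The drawn structures allow that reading. In the reactant `N/[N:3]=[N+:8](\[O-:9])[CH:4]=O` the formyl carbon C4 is bonded to N8, which bears a formal positive charge, and N8 is bonded to O9, which bears a formal negative charge. In the product `N/[N:3]=[N:8]\[O:9][CH:4]=O` the same carbon is bonded to O9, and no formal charges remain. C4-N8 breaks and C4-O9 forms. C4, N8 and O9 are the three reacting atoms, so the transition state holds a ring of three atoms.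

On the barrier, the forecaster argued that the carbonyl oxygen of the formyl group could take up electron density while the carbon bridges the two atoms, and it reasoned that this should make the shift cheaper than that of an alkyl group. Against this, the forecaster held that the lone pair on the receiving oxygen is already engaged with the cationic nitrogen. It thought that the small ring would be costly to reach. A shift of this kind without any surrounding medium was expected to need a considerable push, and the guess for the barrier was set on that ground.

On the geometry, the forecaster assumed that the nitrogen-oxygen distance would stay close to that of a normal single bond, so that the bridging carbon could come only so close to either partner. The breaking bond was expected to be stretched but still the shorter of the two, and the forming bond was expected to be clearly longer. On the position, the forecaster judged that the bridging motion should be symmetric in kind, and its guess was a central transition state.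

Now the calculation, beginning with the geometry. The migrating carbon starts with C4-N8 at 1.46 Å at the reactant end of the path. The saddle point found by the calculation shows C4-O9 at 1.74 Å and C4-N8 at 1.64 Å at the transition state. Once the migration is over, the calculation gives C4-O9 at 1.35 Å at the product end of the path.

How far have the two bonds changed at that point? A convention is needed for this: the charges are IAO charges and the bond orders are of Wiberg's kind, in the IAO basis, at B3LYP-D3(BJ)/def2-SVP. The calculation gives a bond order of 0.45 for C4-O9 at the transition state and a bond order of 0.56 for C4-N8. In terms of progress, on average the two forming and breaking bonds stand at 39% of their change in bond order. Regarding the two bonds to carbon, C4-O9 and C4-N8 are about equally far along at the transition state, and the calculation gives a synchronicity of 0.99 at the transition state. As for the shape of the path, the path runs in one stage. The two bonds of the nitrogen chain respond as well: the calculation gives a bond order of 1.06 for O9-N8 at the transition state and a bond order of 1.59 for N8-N3.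

The charges tell where the electrons go. At the start the calculation gives 0.26 e on N8 at the reactant end of the path, 0.32 e on C4 and -0.54 e on O9. At the saddle point it gives 0.11 e on N8 at the transition state, 0.38 e on C4 and -0.44 e on O9.

The energies come next, and they need a convention too: the level is ωB97M-V/def2-TZVP//B3LYP-D3(BJ)/def2-SVP in the gas phase and the energies are given in electronic energy, unless something else is named; a barrier is counted from the minimum at the reactant end of the path. For the height of the saddle point the calculation gives a 28.4 kcal/mol barrier in electronic energy above the minimum at the reactant end of the path at ωB97M-V/def2-TZVP//B3LYP-D3(BJ)/def2-SVP in the gas phase. Across the three methods, the same saddle point gives a barrier in electronic energy above the minimum at the reactant end of the path in the gas phase of 30.6 kcal/mol at B3LYP-D3(BJ)/def2-SVP, 28.9 kcal/mol at M06-2X/def2-TZVP and 28.4 kcal/mol at ωB97M-V/def2-TZVP. For the whole step the calculation gives a reaction energy of -13.8 kcal/mol in electronic energy between the minima at the two ends of the path at ωB97M-V/def2-TZVP//B3LYP-D3(BJ)/def2-SVP in the gas phase.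

The verdicts follow, item by item. On the energy: the blind forecast of 33.0 kcal/mol for the barrier in electronic energy above the minimum at the reactant end of the path at ωB97M-V/def2-TZVP//B3LYP-D3(BJ)/def2-SVP in the gas phase came out 4.6 kcal/mol too high. On the bond to oxygen: the blind forecast of 1.95 Å for C4-O9 at the transition state came out 0.21 Å too long. On the bond to nitrogen: the forecast of 1.78 Å for C4-N8 came out 0.14 Å too long, which counts as a hit. On the place along the path: the blind forecast that the transition state would be central does not hold: the transition state is early.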